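Look at the groups around the reacting atoms in `C[C@]1(c2ccc(C)[c:7]c2OC[CH:6]=[CH2:3])C([C@@](C)(CC1)O)=C>>c1([C@@]2(CC[C@@](O)(C2=C)C)C)c2[c:7]([CH2:3][CH:6]CO2)c(cc1)C`. C7 is the ring carbon drawn as a radical centre, flanked by the carbon that bears the methyl group and the carbon that bears the ether oxygen. That oxygen carries the allyl group, with C6 next to the methylene and C3 as the terminal carbon of the double bond. What has to change? One bond forms, C3-C7, and C3-C6 becomes a single bond. In kind, the step is a six-membered ring closure by an aryl radical on an allyl group.

What would you expect from the structures alone? The forecaster reasoned that an aryl radical is very reactive. It reasoned that a strong sigma bond would form at the expense of a weak pi bond. That should make for an early transition state and easy attack at the unsubstituted terminal carbon. The forecaster argued that the link through the oxygen would have to bend, and that this would add some cost. Freezing the rotors of the allyl chain should cost some free energy as well. The forming bond should be long in an early transition state, but the ring constraint should keep it from being very long.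

So how long is the forming bond at the transition state? The computed structure has C3-C7 measuring 2.32 Å in the transition structure. The guess of 2.33 Å for C3-C7 ended up 0.01 Å too long. And C3-C6? Across the three structures you see C3-C6 at 1.32 Å in the path's first minimum, C3-C6 at 1.34 Å at the saddle point and C3-C6 at 1.48 Å in the path's last minimum. In the new ring you find C3-C7 at 1.51 Å at the product end of the path.

Now, what is the barrier? The neural network potential OrbMol v2 gave the geometries and energies. For the energies, the zero is the reactant-side minimum, in gas-phase free energy (298 K and 1 atm, low modes after Grimme). For this closure you get a 7.3 kcal/mol barrier. The blind guess of 7.5 kcal/mol for the barrier came out 0.2 kcal/mol too high. And where does the product lie? The step comes with a reaction energy of -37.0 kcal/mol between the minima at either end. The barrier rests on a single initial conformer. The potential stands in for ωB97M-V/def2-TZVPD.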